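Two molecules meet, and the ring they can build has two ways of closing. One molecule is `CC[C:2]#[N+:3][N-:9]C`: a chain of C2, N3 and N9, with an ethyl group on C2 and a methyl group on N9. The other is `CS[C:1]#[C:6]C`: a triple bond between C1 and C6, with a methylthio group on C1 and a methyl group on C6. Both paths start from this same pair and join the two ends of the chain, C2 and N9, to the two ends of the triple bond. What differs is which end goes to which.

The methylthio-bearing carbon at nitrogen path is drawn as `CC[C:2]#[N+:3][N-:9]C.CS[C:1]#[C:6]C>>CC[c:2]1[n:3][n:9](C)[c:1](SC)[c:6]1C`. On it C2-C6 forms and N9-C1 forms, and the product is `CC[c:2]1[n:3][n:9](C)[c:1](SC)[c:6]1C`, with the methylthio-bearing carbon bonded to N9. The methylthio-bearing carbon at carbon path is drawn as `CC[C:2]#[N+:3][N-:9]C.CS[C:1]#[C:6]C>>CC[c:2]1[n:3][n:9](C)[c:6](C)[c:1]1SC`. On it C2-C1 forms and N9-C6 forms, and the product is `CC[c:2]1[n:3][n:9](C)[c:6](C)[c:1]1SC`, with the methylthio-bearing carbon bonded to C2. Each product holds a five-membered ring with both nitrogens in it, and the two rings differ in where the methyl and methylthio groups stand.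

The drawings take a reader this far: the same chain, the same two carbons, two new bonds on each path. What has to be known next lies beyond them. How high is the barrier on each path? Do the two new bonds of a path grow in step, or does one run ahead of the other? Where does charge stand on the two alkyne carbons at each transition state? And what does each closed ring come to in energy? Only the calculation can answer these.

Energies are given in electronic energy at ωB97M-V/def2-TZVP//B3LYP-D3(BJ)/def2-SVP in the gas phase and a barrier is counted from the separated molecules, unless something else is named. The height of the barriers is the first thing to settle, and from the methylthio-bearing carbon at nitrogen path to the methylthio-bearing carbon at carbon path the barrier in electronic energy above the separated molecules at ωB97M-V/def2-TZVP//B3LYP-D3(BJ)/def2-SVP in the gas phase goes down by 1.5 kcal/mol, from 7.4 kcal/mol to 5.9 kcal/mol. On these numbers, the methylthio-bearing carbon at carbon path is favoured over the methylthio-bearing carbon at nitrogen path, of the paths computed.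

A gap between two barriers leaves open what separates the two saddle points, and those structures are the next thing to inspect. For the saddle points themselves, charges are IAO charges and bond orders are Wiberg bond orders in the IAO basis, at B3LYP-D3(BJ)/def2-SVP.

How far has each structure come on its way from the separated molecules to the ring? The transition state is early in both paths.

Within one path, has one new bond got further than its partner? C2-C6 and N9-C1 are about equally far along at the transition state of the methylthio-bearing carbon at nitrogen path. In the rival structure, C2-C1 and N9-C6 are about equally far along at the transition state of the methylthio-bearing carbon at carbon path.

Does a single number on that balance tell the two structures apart? The synchronicity at the transition state of the methylthio-bearing carbon at carbon path, 1.00, is larger than that at the transition state of the methylthio-bearing carbon at nitrogen path, 0.88.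

What of the mean progress of the forming bonds, and of the charges at the two ends of the chain? The two paths are about the same in the mean share of their change in bond order that the two forming bonds have made, the charge on C2 and the charge on N9, all at the transition state.

The alkyne carbons remain to be inspected. What charge do C1 and C6 carry at each saddle point? The calculation finds -0.24 e on C1 at the transition state of the methylthio-bearing carbon at nitrogen path and -0.09 e on C6. The rival structure has -0.27 e on C1 at the transition state of the methylthio-bearing carbon at carbon path and -0.05 e on C6.

Past the saddle points, what does each closed ring come to? The reaction energy in electronic energy between the separate, relaxed molecules of the two sides at ωB97M-V/def2-TZVP//B3LYP-D3(BJ)/def2-SVP in the gas phase on the methylthio-bearing carbon at carbon path, -113.6 kcal/mol, is lower than that on the methylthio-bearing carbon at nitrogen path, -111.4 kcal/mol.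

Last, how do the barriers read at the level of the geometries themselves? The barrier in electronic energy above the separated molecules at B3LYP-D3(BJ)/def2-SVP in the gas phase on the methylthio-bearing carbon at nitrogen path, 3.8 kcal/mol, is higher than that on the methylthio-bearing carbon at carbon path, 2.5 kcal/mol.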